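The bonds to be made and broken are read between the labelled atoms of `C[C:8]#[N+:3][CH2-:2].CC/[CH:1]=[CH:6]/[N+](=O)[O-]>>CC[C@H:1]1[C:8](C)=[N:3][CH2:2][C@@H:6]1[N+](=O)[O-]`. As drawn, from left to right, this step is a 1,3-dipolar cycloaddition of a nitrile ylide to an alkene. The ylide is an open chain through C8, N3 and C2: C8 carries a methyl group and is triple-bonded to N3, which bears the formal positive charge, and C2 is a methylene end with the formal negative charge. The alkene has its carbon-carbon double bond between C1 and C6. C1 carries an ethyl group and one hydrogen, C6 carries a nitro group and one hydrogen, and the ethyl and nitro groups are drawn trans across the double bond. On the product side, C8-C1 is a new bond and C2-C6 is a new bond. C1-C6 drops to a single bond. The product molecule is a five-membered cyclic imine bearing a methyl, an ethyl and a nitro group. Its ring runs through C1, C8, N3, C2 and C6, and the link between C8 and N3 is drawn as a double bond, with the formal charges on N3 and C2 gone. C1 and C6 are stereocentres in the product, each drawn with a defined configuration. Electronic energies in the gas phase are used throughout; reaction energies are differences between the separate, relaxed molecules of the two sides; both levels are run on one set of geometries, from B3LYP-D3(BJ)/def2-SVP. From B3LYP-D3(BJ)/def2-SVP to B3LYP-D3(BJ)/def2-TZVP this step's reaction energy goes from -72.2 kcal/mol to -66.9 kcal/mol; that is a shift of +5.3 kcal/mol. For this class (262 counted steps), the median shift is +4.9 kcal/mol and eight of ten fall between +4.1 kcal/mol and +5.8 kcal/mol; among those counted, this step lies inside that span. With a further step of this class in hand, add 4.9 kcal/mol to the value at B3LYP-D3(BJ)/def2-SVP, and the result estimates its reaction energy at B3LYP-D3(BJ)/def2-TZVP, usually to within 0.9 kcal/mol, that span's farthest reach from its median; the margin is on the shift between the two levels alone, not on how accurate either level is. On this step: -72.2 kcal/mol plus 4.9 kcal/mol gives -67.3 kcal/mol; the value computed at B3LYP-D3(BJ)/def2-TZVP is -66.9 kcal/mol, 0.4 kcal/mol away, inside the margin.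

How often such an estimate holds was counted on some computed cases of the class; for further cases it may hold less often.

With the geometries unchanged, a better level, ωB97M-V/def2-TZVP, gives this step a reaction energy of -79.1 kcal/mol.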